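What has to happen to the atoms in `N#Cc1ccc([C:8]#[N+:1][CH2-:3])cc1.CN(C)C(=O)[C:4]#[N:5]>>CN(C)C(=O)[C:4]1=[N:5][CH2:3][N:1]=[C:8]1c1ccc(C#N)cc1`, and what margin should I keep on a further step like it?

Let us take it from the bonds. Two bonds have to be made, C8-C4 and C3-N5, and no bond is drawn as breaking outright. The step drawn here, read from left to right, is a 1,3-dipolar cycloaddition of a nitrile ylide to a cyano group.

Now look at each molecule in turn. On the left stands the nitrile ylide, `[CH2-:3][N+:1]#[C:8]c1ccc(C#N)cc1`, whose reacting chain has three atoms: C8, N1 and C3. As drawn, C8 is triple-bonded to N1 and bears a benzene ring, and that ring carries a cyano group para to C8. N1 has a formal positive charge. C3 has a formal negative charge and bears two hydrogens.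

Its partner is `CN(C)C(=O)[C:4]#[N:5]`, a neutral molecule. Here C4 is triple-bonded to N5, and C4 is also bonded to the carbonyl carbon of a dimethylamide group.

On the right stands `CN(C)C(=O)[C:4]1=[N:5][CH2:3][N:1]=[C:8]1c1ccc(C#N)cc1`, a neutral molecule with a five-membered ring of three carbons and two nitrogens. The ring atoms run C4, N5, C3, N1, C8 and back to C4. The new bond C8-C4 joins the ylide carbon to the cyano carbon, and the new bond C3-N5 closes the ring. C4-N5 is drawn as a double bond on this side, and N1 is double-bonded to C8. The formal charges on N1 and C3 are gone, and C3 is now a methylene carbon between N1 and N5.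

Each reaction energy is taken between the separate, relaxed molecules of the two sides; the energies are electronic, in the gas phase; one set of geometries, optimised at B3LYP-D3(BJ)/def2-SVP, serves both levels. This step's reaction energy is -64.7 kcal/mol at B3LYP-D3(BJ)/def2-SVP and -67.8 kcal/mol at ωB97M-V/def2-TZVP, a shift of -3.1 kcal/mol. In this class, with 54 steps counted, the median shift is -3.0 kcal/mol and eight of ten fall between -3.8 kcal/mol and -2.5 kcal/mol; among those counted, this step lies inside that span. As to a further step of the class, the estimate of the reaction energy at ωB97M-V/def2-TZVP is the value at B3LYP-D3(BJ)/def2-SVP less 3.0 kcal/mol, give or take 0.8 kcal/mol, as far as that span reaches from the median; such a margin covers the move from one level to the other and says nothing of the error left at the second. Worked on this step, -64.7 kcal/mol less 3.0 kcal/mol makes -67.7 kcal/mol; the value computed at ωB97M-V/def2-TZVP is -67.8 kcal/mol; the difference, 0.1 kcal/mol, is inside the margin; taken over unchanged, the value at B3LYP-D3(BJ)/def2-SVP would lie 3.1 kcal/mol from the one at ωB97M-V/def2-TZVP.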